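Look at what the two paths have in common, before anything else. You start from the same two molecules, the alkyne `CCC(C)(C)[C:7]#[CH:8]` and the sulfur compound `C[S:2][OH:3]`. In the sulfur compound, S2 carries a methyl group and O3, and O3 carries H3. In the alkyne, C7 stands next to a quaternary carbon that bears two methyl groups and an ethyl group, and C8 is the terminal carbon with its own hydrogen. On either path, two bonds form and one breaks in the same step. O3-H3 breaks, H3 moves to one alkyne carbon and S2 bonds to the other. O3 stays on sulfur, with S2-O3 going from a single to a double bond, and C7 and C8 end up joined by a double bond.

Now the fork. Written with sulfur on C7, the reaction is `CCC(C)(C)[C:7]#[CH:8].C[S:2][OH:3]>>CCC(C)(C)[C:7](=[CH2:8])[S@:2](C)=[O:3]`. Here C7-S2 forms and C8-H3 forms, and the product has sulfur on the carbon next to the quaternary centre, with a methylene end at C8. Written with sulfur on C8, the reaction is `CCC(C)(C)[C:7]#[CH:8].C[S:2][OH:3]>>CCC(C)(C)/[CH:7]=[CH:8]/[S@:2](C)=[O:3]`. Here C8-S2 forms and C7-H3 forms, and the product has sulfur on the terminal carbon, with C7 and C8 each bearing one hydrogen. Same atoms, swapped partners.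

What do you want to know? How far have the bonds come at each transition state? How high does each transition state stand? And where do the two differ?

One convention for what comes next: the charges are IAO charges and the bond orders are of Wiberg's kind, in the IAO basis, at B3LYP-D3(BJ)/def2-SVP.

Take the path that puts sulfur on C7. Its transition state has C8-H3 at 1.43 Å and C7-S2 at 2.42 Å and O3-H3 at 1.17 Å at the transition state of the sulfur at more substituted carbon path. How does the hydrogen stand between its two partners? O3-H3 and C8-H3 are about equally far along at the transition state of the sulfur at more substituted carbon path. Now the path that puts sulfur on C8. Its transition state has C7-H3 at 1.44 Å and C8-S2 at 2.36 Å and O3-H3 at 1.17 Å at the transition state of the sulfur at less substituted carbon path. Ask again about H3: O3-H3 and C7-H3 are about equally far along at the transition state of the sulfur at less substituted carbon path. And where do these saddle points lie along their paths? In the calculation, the transition state is central in both paths.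

How high are the two, then? The level is ωB97M-V/def2-TZVP//B3LYP-D3(BJ)/def2-SVP in the gas phase and the energies are given in electronic energy, unless something else is named; a barrier is counted from the separated molecules. Put the two paths side by side: going from the sulfur at less substituted carbon path to the sulfur at more substituted carbon path lowers the barrier in electronic energy above the separated molecules at ωB97M-V/def2-TZVP//B3LYP-D3(BJ)/def2-SVP in the gas phase by 2.3 kcal/mol, from 15.3 kcal/mol to 13.0 kcal/mol. With those two barriers in view, the sulfur at more substituted carbon path is favoured over the sulfur at less substituted carbon path, of the paths computed.

What sets the two transition states apart? Begin with what you can put aside: the two paths are about the same in the O3-H3 distance, the charge on O3 and the charge on H3, all at the transition state. Turn to the two alkyne carbons. The path with sulfur on C7 shows C8 with a charge of -0.37 e at the transition state of the sulfur at more substituted carbon path and C7 with a charge of -0.02 e. The path with sulfur on C8 shows C7 with a charge of -0.17 e at the transition state of the sulfur at less substituted carbon path and C8 with a charge of -0.23 e. What about the sulfur atom itself? The charge on S2 at the transition state of the sulfur at less substituted carbon path, 0.63 e, is more positive than that at the transition state of the sulfur at more substituted carbon path, 0.60 e.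

Next, the far end of each reaction. The two products, `C=C([S@](C)=O)C(C)(C)CC` and `CCC(C)(C)/C=C/[S@](C)=O`, are isomers. How do their energies stand? The reaction energy in electronic energy between the separate, relaxed molecules of the two sides at ωB97M-V/def2-TZVP//B3LYP-D3(BJ)/def2-SVP in the gas phase on the sulfur at more substituted carbon path, -28.4 kcal/mol, is higher than that on the sulfur at less substituted carbon path, -30.8 kcal/mol. One last comparison of the two barriers: the barrier in electronic energy above the separated molecules at B3LYP-D3(BJ)/def2-SVP in the gas phase on the sulfur at less substituted carbon path, 9.2 kcal/mol, is higher than that on the sulfur at more substituted carbon path, 6.5 kcal/mol.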